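The forecaster had before it two drawn structures, the list of bonds that change, and the level and medium of the calculation; it had no optimised geometry and no energy. The reactant `C[N:3](C)[CH:4](C)[N:2]=[C:6]=N` carries a dimethylamino nitrogen, N3, on the carbon C4, and C4 is joined through N2 to the carbon C6, which is doubly bonded to N2 and to a terminal nitrogen. In the product `[H]/N=[C:6](/[N:2]=[CH:4]/C)[N:3](C)C` the dimethylamino group stands on C6. N3-C6 forms and C4-N3 breaks, while C4-N2 rises to a double bond and N2-C6 drops to a single bond. The reacting atoms N3, C4, N2 and C6 make up a ring of four atoms at the transition state.

From these structures the forecaster reasoned that N3 would act as a nucleophile toward an electrophilic C6. It thought that positive charge arising at C4 as the amino group leaves would be steadied by the lone pair of N2. The forecaster concluded that this polar character should make the shift cheaper than a four-centre shift in a pure hydrocarbon, but it expected the small ring and the cleavage of a whole carbon-nitrogen single bond to keep the cost up. The product was thought to be the more stable partner, since its amino group and its two carbon-nitrogen double bonds would be conjugated. As to geometry, the forecaster pictured two partial bonds of comparable length. The position of the saddle point it guessed to be central.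

Geometry comes before energy. In the optimised reactant the bond that has to go shows a C4-N3 distance of 1.44 Å at the reactant end of the path. At the saddle point the same bond appears with a C4-N3 distance of 1.92 Å at the transition state. On this bond, the forecast of 2.00 Å for C4-N3 was 0.08 Å too long, which counts as a hit. The new bond is the next question: the saddle point has an N3-C6 distance of 1.56 Å, to be set beside an N3-C6 distance of 1.38 Å at the product end of the path. The blind forecast of 1.92 Å for N3-C6 at the transition state was 0.36 Å too long. Set side by side, N3-C6 at the transition state, 1.56 Å, is shorter than C4-N3, 1.92 Å.

The motion along the reaction coordinate can be examined as well. The saddle point has a single imaginary frequency of 374i cm-1. Within that mode, of the stretching of the two forming and breaking bonds in the imaginary mode, C4-N3 makes up 95%, and of the stretching of the two forming and breaking bonds in the imaginary mode, N3-C6 makes up 5%. As for the course of the path, the path has a single stage.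

Lengths alone do not say how far each bond has changed, and for that a definition is needed: the charges are IAO charges and the bond orders are of Wiberg's kind, in the IAO basis, at B3LYP-D3(BJ)/def2-SVP. The two bonds of the ring that only change their order are described by an N2-C6 bond order of 1.31 at the transition state and a C4-N2 bond order of 1.31. For the bond being made, N3-C6 stands at 70% of its change in bond order; for the bond being given up, C4-N3 stands at 52% of its change in bond order. The summary figure is that on average the two forming and breaking bonds stand at 61% of their change in bond order. Regarding the place of the saddle point along the path, the blind forecast that the transition state would be central does not hold: the transition state is late.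

The charges of the migrating nitrogen and of the carbon it leaves can be followed between the two points. The calculation has N3 with a charge of -0.24 e at the reactant end of the path and N3 with a charge of -0.14 e at the transition state. For the carbon it finds C4 with a charge of 0.11 e at the reactant end of the path and C4 with a charge of 0.18 e at the transition state.

The energies remain, and their convention has to be fixed: what follows is electronic energy at ωB97M-V/def2-TZVP on geometries from B3LYP-D3(BJ)/def2-SVP in the gas phase wherever nothing else is named, with each barrier counted from the minimum at the reactant end of the path. Between the two ends the computed path has a reaction energy in electronic energy between the minima at the two ends of the path at ωB97M-V/def2-TZVP//B3LYP-D3(BJ)/def2-SVP in the gas phase that comes to -6.4 kcal/mol. The climb to the four-membered saddle point comes out as a barrier of 39.6 kcal/mol in electronic energy above the minimum at the reactant end of the path at ωB97M-V/def2-TZVP//B3LYP-D3(BJ)/def2-SVP in the gas phase. Against that number, the blind forecast of 27.0 kcal/mol for the barrier in electronic energy above the minimum at the reactant end of the path at ωB97M-V/def2-TZVP//B3LYP-D3(BJ)/def2-SVP in the gas phase was 12.6 kcal/mol too low.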